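Ketene plus aldehyde, read straight from the drawing. In `C[CH:9]=[C:5]=O`, C9 carries a methyl group and one hydrogen and is double-bonded to C5, and C5 carries the ketene oxygen. In `[O:1]=[CH:8]c1cccs1`, C8 is the aldehyde carbon, double-bonded to O1 and carrying a thiophene ring. Two new bonds form in this step, C9-C8 and C5-O1, while C9-C5 and C8-O1 each drop to a single bond. The product `C[C@@H:9]1[C:5](=O)[O:1][C@@H:8]1c1cccs1` has a four-membered ring. That ring runs through C9, C5, O1 and C8, with the methyl group on C9 and the thiophene ring on C8.

What would one predict from the structures alone? The forecaster reasoned that the barrier would come from the second new bond, which would have to form through a twisted geometry. It expected little help from the medium. The forecaster expected the reaction to release energy because two sigma bonds would replace two pi bonds. It expected part of that gain to be paid back by closing the four-membered ring and by the lost conjugation between the aldehyde and the thiophene ring.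

For everything below, the level is ωB97M-V/def2-TZVP//B3LYP-D3(BJ)/def2-SVP in the gas phase and the energies are given in electronic energy, unless something else is named; a barrier is counted from the separated molecules. What does the climb cost? The calculation finds a barrier in electronic energy above the separated molecules at ωB97M-V/def2-TZVP//B3LYP-D3(BJ)/def2-SVP in the gas phase that comes to 25.3 kcal/mol. As for the climb, the blind forecast of 32.0 kcal/mol for the barrier in electronic energy above the separated molecules at ωB97M-V/def2-TZVP//B3LYP-D3(BJ)/def2-SVP in the gas phase came out 6.7 kcal/mol too high. Across the whole step the computed result is a reaction energy of -30.3 kcal/mol in electronic energy between the separate, relaxed molecules of the two sides at ωB97M-V/def2-TZVP//B3LYP-D3(BJ)/def2-SVP in the gas phase. The blind forecast of -22.0 kcal/mol for the reaction energy in electronic energy between the separate, relaxed molecules of the two sides at ωB97M-V/def2-TZVP//B3LYP-D3(BJ)/def2-SVP in the gas phase came out 8.3 kcal/mol too high.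

Now the starting point of the count. The same saddle point also carries a barrier in electronic energy above the complex of the two partners at ωB97M-V/def2-TZVP//B3LYP-D3(BJ)/def2-SVP in the gas phase that comes to 28.2 kcal/mol. The same question can be put to the level used for the geometries. There, counted from the complex of the two partners the barrier in electronic energy at B3LYP-D3(BJ)/def2-SVP in the gas phase is 5.5 kcal/mol higher than counted from the separated molecules. Keep basis-set superposition in mind: with a double-zeta basis, partners that sit close use each other's basis functions, so the complex and the saddle point both come out a few kcal/mol too low relative to the separated molecules.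

Next comes the level of theory, with the geometries left untouched. Side by side, the barrier in electronic energy above the separated molecules in the gas phase, always with the saddle point and the minima on both sides as optimised at B3LYP-D3(BJ)/def2-SVP, comes to 17.7 kcal/mol at B3LYP-D3(BJ)/def2-SVP, 25.1 kcal/mol at M06-2X/def2-TZVP, 16.1 kcal/mol at PBE0-D3(BJ)/def2-SVP, 26.6 kcal/mol at ωB97X-D/def2-TZVP and 25.3 kcal/mol at ωB97M-V/def2-TZVP. Each of the other levels can be set against the level of the geometries. In electronic energy in the gas phase, the change from B3LYP-D3(BJ)/def2-SVP to M06-2X/def2-TZVP//B3LYP-D3(BJ)/def2-SVP raises the barrier, counted from the separated molecules, by 7.3 kcal/mol. Likewise, in electronic energy in the gas phase, the change from B3LYP-D3(BJ)/def2-SVP to ωB97X-D/def2-TZVP//B3LYP-D3(BJ)/def2-SVP raises the barrier, counted from the separated molecules, by 8.8 kcal/mol. In the other direction, in electronic energy in the gas phase, the change from B3LYP-D3(BJ)/def2-SVP to PBE0-D3(BJ)/def2-SVP//B3LYP-D3(BJ)/def2-SVP lowers the barrier, counted from the separated molecules, by 1.6 kcal/mol.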